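The forecaster in this case could see the two structures, the bonds that change, the level, the medium and the question asked; no number of the calculation was within its view. The structures are these: `CO[C@H:2]1[CH:8]=[C:9](C(=O)C(F)(F)F)[C:3]1=O>>CO/[CH:2]=[CH:8]\[C:9](C(=O)C(F)(F)F)=[C:3]=O`. The step drawn here, read from left to right, is an electrocyclic ring opening of a cyclobutenone to a vinylketene.

The reactant is drawn with a four-membered ring. C2 bears the methoxy group and one hydrogen, C8 bears one hydrogen, C9 carries the trifluoroacetyl group, and C3 is the ketone carbon. On the right of the arrow the ring is gone. C3-C2 breaks, C8-C2 rises to a double bond, C9-C8 drops to a single bond, and C3-C9 rises to a double bond, which leaves C3 as the central carbon of a ketene. The drawing says nothing on the height of this step, or on how far each of these changes has gone at the saddle point.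

From the structures the forecaster reasoned that opening the ring would release energy and should ease the step. The methoxy group was thought to lower the barrier by stabilising positive character at C2 as C3-C2 stretched. The forecaster argued that the trifluoroacetyl group would accept electron density from the methoxy-bearing end of the forming vinylketene. The forecaster concluded that these effects would bring the barrier beneath that of the parent ring. The forecaster judged that the transition state would be early, since the opening would release energy and the substituents would stabilise the product side. The forecaster expected C3-C2 to be stretched at that point with the ketene still unfinished.

The calculation speaks to these matters one at a time, beginning with the path itself. The path runs in one stage, and its saddle point carries a single imaginary frequency of 712i cm-1. The ring bond that breaks is the first geometric question. The optimised structures show C3-C2 at 1.58 Å at the reactant end of the path and C3-C2 at 2.03 Å at the transition state. The forecast of 2.05 Å for C3-C2 was 0.02 Å too long, which counts as a hit.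

The height of the step is the next question. What follows is electronic energy at ωB97M-V/def2-TZVP on geometries from B3LYP-D3(BJ)/def2-SVP in the gas phase wherever nothing else is named, with each barrier counted from the minimum at the reactant end of the path. On the geometries optimised at B3LYP-D3(BJ)/def2-SVP, the saddle point's and those of the minima on both sides, the barrier in electronic energy above the minimum at the reactant end of the path in the gas phase comes to 27.2 kcal/mol at B3LYP-D3(BJ)/def2-SVP, 26.5 kcal/mol at B3LYP-D3(BJ)/def2-TZVP, 28.9 kcal/mol at PBE0-D3(BJ)/def2-TZVP, 32.3 kcal/mol at ωB97X-D/def2-SVP and 31.7 kcal/mol at ωB97M-V/def2-TZVP. The blind forecast of 26.0 kcal/mol for the barrier in electronic energy above the minimum at the reactant end of the path at ωB97M-V/def2-TZVP//B3LYP-D3(BJ)/def2-SVP in the gas phase was 5.7 kcal/mol too low. For the step as a whole, the calculation has a reaction energy in electronic energy between the minima at the two ends of the path at ωB97M-V/def2-TZVP//B3LYP-D3(BJ)/def2-SVP in the gas phase that comes to -14.2 kcal/mol.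

Turning to the bonds at the saddle point, bond orders are Wiberg bond orders in the IAO basis and charges are IAO charges, at B3LYP-D3(BJ)/def2-SVP. The breaking bond stands at a bond order of 0.45 for C3-C2 at the transition state, and C3-C2 has covered 51% of the way to its product bond order. Beside it stand a bond order of 1.23 for C3-C9, a bond order of 1.28 for C8-C2 and a bond order of 1.38 for C9-C8. The blind forecast that the transition state would be early does not hold: this is a central transition state.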